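The cyclopropyl member is drawn as `O=C1CC[N+:4](=[CH2:2])[N-:7]1.C1CC1[CH:6]=[CH2:3]>>O=C1CC[N:4]2[CH2:2][C@H:6](C3CC3)[CH2:3][N:7]12`, and the methylseleno member as `O=C1CC[N+:4](=[CH2:2])[N-:7]1.C[Se][CH:6]=[CH2:3]>>C[Se][C@@H:6]1[CH2:2][N:4]2CCC(=O)[N:7]2[CH2:3]1`. Taken from left to right as drawn, each of the two reactions is a 1,3-dipolar cycloaddition of an azomethine imine to an alkene.

One group is exchanged between the two: the alkene carbon C6 bears a cyclopropyl group in the cyclopropyl member and a methylseleno group, attached through selenium, in the methylseleno member. The left-hand side of each reaction holds two molecules. One is the same azomethine imine in both members, a five-membered ring with N4 and N7 adjacent, a positive charge on N4, a negative charge on N7, and the exocyclic methylene carbon C2 double-bonded to N4. The other is the alkene, with its terminal carbon C3 double-bonded to C6. The right-hand side holds one neutral molecule with two fused five-membered rings. The new ring runs through N4, C2, C6, C3 and N7. Two bonds form, C2-C6 and N7-C3, and no bond breaks. C2-N4 drops to a single bond, C6-C3 drops to a single bond, and the charges on N4 and N7 are gone. The exchanged group stands directly on C6, an atom whose bonds change, on both sides: on the left at the alkene carbon, on the right at the ring carbon between C2 and C3, a stereocentre.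

What is compared throughout is the electronic reaction energy at B3LYP-D3(BJ)/def2-SVP; for both members the reaction energy is taken between the separate, relaxed molecules of the two sides, right-hand side less left-hand side; reactants and products keep their gas-phase structures, and the solvent model is applied to these in a single-point calculation; two reaction energies within 1.0 kcal/mol of each other are too close to call; otherwise the more negative one is named as the lower. The reaction energies in the gas phase are -41.8 kcal/mol (the cyclopropyl member) and -43.0 kcal/mol (the methylseleno member): a difference of 1.2 kcal/mol, and the methylseleno member lies lower. For the reaction energy in a conductor-like polarizable continuum model of toluene the calculation returns -38.5 kcal/mol for the cyclopropyl member and -39.2 kcal/mol for the methylseleno member: too close to call, the difference being 0.7 kcal/mol. Run the methylseleno member's reaction forwards and the cyclopropyl member's backwards, on paper: the energy of that exchange is the methylseleno member's reaction energy less the cyclopropyl member's. As the medium changes, the cyclopropyl member's reaction energy shifts by +3.3 kcal/mol, the methylseleno member's by +3.8 kcal/mol; the difference reads -1.2 kcal/mol in the gas phase and -0.7 kcal/mol in the conductor-like model of toluene and so changes by 0.5 kcal/mol. For 288 counted pairs from 303 reactions of the class, this change of medium shifts a reaction energy by 2.9 kcal/mol and the difference within a pair by 0.4 kcal/mol, median sizes; in eight pairs out of ten the difference changes by at most 0.8 kcal/mol; 200 pairs can be ranked in the gas phase, and in the conductor-like model of toluene the ranking is unchanged in 184, reversed in none and lost, as too close, in 16; the pairs counted for the class include this pair. If a further pair from the class is to be judged, the difference in the conductor-like model of toluene can be put equal to the one in the gas phase, a rule that is off by 0.8 kcal/mol or less eight times out of ten; in 184 of the 200 ranked pairs the lower member stays the same; single reaction energies are shifted at least twice as much, 2.9 kcal/mol against 0.4 kcal/mol in the median; what is measured is the change of medium, not the error of the continuum model. Held against that rule, this pair's difference changes by 0.5 kcal/mol, within the rule's 0.8 kcal/mol; the ranking that can be given in the gas phase, with the methylseleno member lower, is too close to call in the conductor-like model of toluene.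

How often such an estimate holds was counted on some computed cases of the class; for further cases it may hold less often.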